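In the reaction `FC(F)(F)[C:6]1=[C:8](Br)[C@@H:1]2CC[C@H:4]1[C:3]2=[O:9]>>[O+:9]#[C-:3].FC(F)(F)[C:6]1=[CH:4]CC[CH:1]=[C:8]1Br`, the carbonyl carbon C3 carries O9 and is bonded to the two bridgehead carbons C1 and C4. These bridgeheads are also linked by a chain of two methylene groups and through the double bond C8-C6. C8, next to C1, bears the bromine atom; C6, next to C4, bears the trifluoromethyl group. The step drawn here, read from left to right, is a cheletropic loss of carbon monoxide from a cyclic ketone to a diene. C1-C3 and C4-C3 break in the same step, so C3 leaves with O9 as carbon monoxide. C1-C8 and C6-C4 each rise to a double bond, C3-O9 rises to a triple bond, and C8-C6 drops to a single bond. C1, C8, C6, C4 and the two methylene carbons make up the six-membered ring of the diene.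

How high is the saddle point of this step, and how far does that figure differ from one level to another? How large is the reaction energy at each level? The saddle point and the minima on both sides were optimised at B3LYP-D3(BJ)/def2-SVP in the gas phase; every other level named here is a single point on those structures. Barriers are counted from the reactant at its lowest located minimum; unless something else is named they are given in electronic energy, in the gas phase, at B3LYP-D3(BJ)/def2-SVP. In the calculation, the step carries a 34.8 kcal/mol barrier in electronic energy above the reactant at its lowest located minimum at B3LYP-D3(BJ)/def2-SVP in the gas phase. The first single point assigns it a 35.4 kcal/mol barrier in electronic energy above the reactant at its lowest located minimum at M06-2X/6-31G(d)//B3LYP-D3(BJ)/def2-SVP in the gas phase. The next assigns it a 37.3 kcal/mol barrier in electronic energy above the reactant at its lowest located minimum at ωB97M-V/def2-TZVP//B3LYP-D3(BJ)/def2-SVP in the gas phase. The two remaining single points share one name before the slash and differ in basis set. The first of this pair yields a 42.5 kcal/mol barrier in electronic energy above the reactant at its lowest located minimum at ωB97X-D/def2-SVP//B3LYP-D3(BJ)/def2-SVP in the gas phase. The second yields a 39.8 kcal/mol barrier in electronic energy above the reactant at its lowest located minimum at ωB97X-D/def2-TZVP//B3LYP-D3(BJ)/def2-SVP in the gas phase.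

Now the reaction energies. For the step as drawn, the optimised structures have a reaction energy in electronic energy between the separate, relaxed molecules of the two sides at B3LYP-D3(BJ)/def2-SVP in the gas phase that comes to 11.3 kcal/mol. The first single point has a reaction energy in electronic energy between the separate, relaxed molecules of the two sides at M06-2X/6-31G(d)//B3LYP-D3(BJ)/def2-SVP in the gas phase that comes to 9.0 kcal/mol. The next has a reaction energy in electronic energy between the separate, relaxed molecules of the two sides at ωB97M-V/def2-TZVP//B3LYP-D3(BJ)/def2-SVP in the gas phase that comes to 7.2 kcal/mol. The remaining pair yields, in turn, a reaction energy in electronic energy between the separate, relaxed molecules of the two sides at ωB97X-D/def2-SVP//B3LYP-D3(BJ)/def2-SVP in the gas phase that comes to 15.2 kcal/mol and a reaction energy in electronic energy between the separate, relaxed molecules of the two sides at ωB97X-D/def2-TZVP//B3LYP-D3(BJ)/def2-SVP in the gas phase that comes to 9.9 kcal/mol.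

How far does each single point stand from the level of the geometry? For the first single point, in electronic energy in the gas phase, the change from B3LYP-D3(BJ)/def2-SVP to M06-2X/6-31G(d)//B3LYP-D3(BJ)/def2-SVP moves the barrier, counted from the reactant at its lowest located minimum, by 0.6 kcal/mol, which counts as about the same. For the next, in electronic energy in the gas phase, the change from B3LYP-D3(BJ)/def2-SVP to ωB97M-V/def2-TZVP//B3LYP-D3(BJ)/def2-SVP raises the barrier, counted from the reactant at its lowest located minimum, by 2.5 kcal/mol. For the third, in electronic energy in the gas phase, the change from B3LYP-D3(BJ)/def2-SVP to ωB97X-D/def2-SVP//B3LYP-D3(BJ)/def2-SVP raises the barrier, counted from the reactant at its lowest located minimum, by 7.7 kcal/mol. For the fourth, in electronic energy in the gas phase, the change from B3LYP-D3(BJ)/def2-SVP to ωB97X-D/def2-TZVP//B3LYP-D3(BJ)/def2-SVP raises the barrier, counted from the reactant at its lowest located minimum, by 5.0 kcal/mol.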